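The ring of atoms in which the bonds change can be read off the reaction as drawn: `CO[c:1]1[cH:2][cH:8]o[cH:7]1.Fc1cccc([CH:3]=[O:9])c1>>CO[C:1]1=[CH:2][C@H:8]2O[C@@H:7]1[O:9][C@@H:3]2c1cccc(F)c1`. C8, C2, C1 and C7 belong to the five-membered ring that carries the methoxy group on C1, and C3 and O9 are the carbon and oxygen of the aldehyde group on the fluorophenyl ring. At the saddle point these reacting atoms form a ring of six, and the transition state is exo.

As drawn, from left to right, this step is a hetero-Diels-Alder reaction of a diene with a heterodienophile.

Which bonds change in the drawing? Two bonds form, C8-C3 and C7-O9. C3-O9 drops to a single bond. C2-C1 rises to a double bond, while C8-C2 and C1-C7 drop to single bonds. The oxygen of the five-membered ring stays bonded to C7 and C8 and now bridges them.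

Where was the geometry found? The saddle point and the minima on both sides were optimised at B3LYP-D3(BJ)/def2-SVP in gas phase. Every other level here is a single point on those geometries.

How high is the barrier at each level? Unless the sentence names something else, read every energy as electronic energy at B3LYP-D3(BJ)/def2-SVP in the gas phase and every barrier as measured from the separated molecules. The calculation gives a barrier of 24.2 kcal/mol at B3LYP-D3(BJ)/def2-SVP in the gas phase, in electronic energy, above the separated molecules. Another basis set on the same functional brings a barrier of 22.7 kcal/mol at B3LYP-D3(BJ)/6-31G(d)//B3LYP-D3(BJ)/def2-SVP in the gas phase, in electronic energy, above the separated molecules. Next comes a barrier of 24.6 kcal/mol at M06-2X/6-311+G(d,p)//B3LYP-D3(BJ)/def2-SVP in the gas phase, in electronic energy, above the separated molecules. A further functional, taken with two basis sets, yields a barrier of 25.0 kcal/mol at ωB97X-D/def2-SVP//B3LYP-D3(BJ)/def2-SVP in the gas phase, in electronic energy, above the separated molecules. Its second basis set yields a barrier of 27.8 kcal/mol at ωB97X-D/def2-TZVP//B3LYP-D3(BJ)/def2-SVP in the gas phase, in electronic energy, above the separated molecules. The remaining level has a barrier of 24.9 kcal/mol at ωB97M-V/def2-TZVP//B3LYP-D3(BJ)/def2-SVP in the gas phase, in electronic energy, above the separated molecules.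

What energy separates the two sides of the step? The step comes out with a reaction energy of 3.9 kcal/mol at B3LYP-D3(BJ)/def2-SVP in the gas phase, in electronic energy, between the separate, relaxed molecules of the two sides. In the same order of levels, the next entry is a reaction energy of 1.5 kcal/mol at B3LYP-D3(BJ)/6-31G(d)//B3LYP-D3(BJ)/def2-SVP in the gas phase, in electronic energy, between the separate, relaxed molecules of the two sides. Then stands a reaction energy of -1.4 kcal/mol at M06-2X/6-311+G(d,p)//B3LYP-D3(BJ)/def2-SVP in the gas phase, in electronic energy, between the separate, relaxed molecules of the two sides. The pair that shares a functional has a reaction energy of -1.0 kcal/mol at ωB97X-D/def2-SVP//B3LYP-D3(BJ)/def2-SVP in the gas phase, in electronic energy, between the separate, relaxed molecules of the two sides, and a reaction energy of 2.1 kcal/mol at ωB97X-D/def2-TZVP//B3LYP-D3(BJ)/def2-SVP in the gas phase, in electronic energy, between the separate, relaxed molecules of the two sides. The remaining level has a reaction energy of -1.8 kcal/mol at ωB97M-V/def2-TZVP//B3LYP-D3(BJ)/def2-SVP in the gas phase, in electronic energy, between the separate, relaxed molecules of the two sides.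

How far does each barrier stand from the one at the geometry's own level? For the change of basis set on the same functional, in electronic energy in the gas phase, the change from B3LYP-D3(BJ)/def2-SVP to B3LYP-D3(BJ)/6-31G(d)//B3LYP-D3(BJ)/def2-SVP lowers the barrier, counted from the separated molecules, by 1.5 kcal/mol. Turning to the next functional, in electronic energy in the gas phase, the change from B3LYP-D3(BJ)/def2-SVP to M06-2X/6-311+G(d,p)//B3LYP-D3(BJ)/def2-SVP moves the barrier, counted from the separated molecules, by 0.4 kcal/mol: the two values count as about the same. Of the pair that shares a functional, the one with the basis set of the geometry's level comes next, and in electronic energy in the gas phase, the change from B3LYP-D3(BJ)/def2-SVP to ωB97X-D/def2-SVP//B3LYP-D3(BJ)/def2-SVP moves the barrier, counted from the separated molecules, by 0.8 kcal/mol: the two values count as about the same. For the other member of that pair, in electronic energy in the gas phase, the change from B3LYP-D3(BJ)/def2-SVP to ωB97X-D/def2-TZVP//B3LYP-D3(BJ)/def2-SVP raises the barrier, counted from the separated molecules, by 3.6 kcal/mol. For the remaining level, in electronic energy in the gas phase, the change from B3LYP-D3(BJ)/def2-SVP to ωB97M-V/def2-TZVP//B3LYP-D3(BJ)/def2-SVP moves the barrier, counted from the separated molecules, by 0.7 kcal/mol: the two values count as about the same.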